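Start at the reactant end of the path, where every bond still stands as drawn. The reactant is `N#CC/C=[C:4]1\[CH2:9][C:7](=O)[O:8]1`: a four-membered ring made of C4, C9, C7 and O8. C7 carries a carbonyl oxygen outside the ring, and C4 carries a double bond to a carbon outside the ring, from which the chain runs on to the cyano group. The products are `N#CCC=[C:4]=[O:8]` and `O=[C:7]=[CH2:9]`, so the ring has to come apart into two pieces. C9-C4 breaks. C7-O8 breaks as well. The other two ring bonds stay and hold each fragment in one piece: C9-C7 rises to a double bond, and O8-C4 rises to a double bond.

That is all the drawings tell. What has to be known beyond them? Do the two breaking bonds go together or one after the other? Where on the way does the transition state lie? How high is it? Each of these needs a number, and a number needs its conventions stated. For the energies, what follows is electronic energy at B3LYP-D3(BJ)/def2-SVP in the gas phase wherever nothing else is named, with each barrier counted from the minimum at the reactant end of the path. For the bonds, bond orders are Wiberg bond orders in the IAO basis and charges are IAO charges.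

A sceptic begins with the two ring bonds that must go, and asks where each stands at a point near the start of the stretch. Look at the lengths and bond orders of both side by side: at 25% of the stretch of the path in which the bonds change the electronic energy at B3LYP-D3(BJ)/def2-SVP in the gas phase is 32.2 kcal/mol above the minimum at the reactant end of the path, with C9-C4 at 1.53 Å (bond order 0.94), C7-O8 at 1.84 Å (0.57).

One point is a snapshot and gives no sequence. What does the whole path say about the sequence? Followed from end to end, along the path C9-C4 lags behind C7-O8. This can be pinned down for each bond separately. In the calculation, C7-O8 reaches half of its change at 31% of the stretch of the path in which the bonds change. For its partner, C9-C4 reaches half of its change at 64% of that stretch.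

Next question: where is the top of the climb? On this scale the transition state comes at 57% of that stretch. And the height? The path itself has a 48.2 kcal/mol barrier in electronic energy above the minimum at the reactant end of the path at B3LYP-D3(BJ)/def2-SVP in the gas phase. Does that figure depend on the method used for the energy? A single-point energy on the same geometries yields a 48.6 kcal/mol barrier in electronic energy above the minimum at the reactant end of the path at ωB97M-V/def2-TZVP//B3LYP-D3(BJ)/def2-SVP in the gas phase.

What remains to be checked is the product end. Are the two fragments really separate there, and what is left of the ring bonds? Look again at the same two distances and at the energy: at 97% of the stretch of the path in which the bonds change the electronic energy at B3LYP-D3(BJ)/def2-SVP in the gas phase is 34.8 kcal/mol above the minimum at the reactant end of the path, with C9-C4 at 2.43 Å (bond order 0.11), C7-O8 at 2.72 Å (0.02).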